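`Cl[C:5]#[N+:4][O-:6].CN(C)/[CH:9]=[CH:1]/C=O`

Student: How high is the barrier when these two molecules close a ring, and what does the transition state look like?

Tutor: Let me start with somebody who saw only the drawings. The forecaster thought at once of a dipole adding across a carbon-carbon double bond to close a five-membered ring. The forecaster reasoned that the dimethylamino group on C9 would push electron density through the double bond onto C1. It reasoned that the chlorine would make C5 the electrophilic end of the dipole, and that O6 would be its nucleophilic end. From this pairing the forecaster expected the contact between C1 and C5 to be the stronger one at the saddle point, and it expected O6 to approach C9 at a clearly greater distance. The forecaster argued that such a polar pairing should keep the barrier low for a cycloaddition. It also thought that the aldehyde would temper the nucleophilic carbon and that the complex of the two molecules would itself be somewhat stabilised, so the barrier should not vanish. With one bond expected to stay long and the climb expected to be short, the forecaster concluded that the transition state would come early, with the ring still open.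

Now the structures and their names. In what follows, partner A is `[O-:6][N+:4]#[C:5]Cl`, which bears N4, C5 and O6, and partner B is `CN(C)/[CH:9]=[CH:1]/C=O`, which bears C1 and C9. As drawn, two bonds form, C5-C1 and O6-C9, and the product is `CN(C)[C@@H]1ON=C(Cl)[C@H]1C=O`, a ring of five atoms that carries the chlorine, the aldehyde and the dimethylamino group.

Take geometry before energy. At the carbon-carbon contact the optimised saddle point has a C5-C1 distance of 2.22 Å at the transition state. On that length, the forecast of 2.15 Å for C5-C1 is 0.07 Å shorter than the calculated value and counts as a hit. For the contact to oxygen the same structure shows an O6-C9 distance of 2.61 Å. The forecast of 2.75 Å for O6-C9 is 0.14 Å longer than the calculated value and counts as a hit. For scale, the finished ring has a C5-C1 distance of 1.51 Å at the product end of the path and an O6-C9 distance of 1.49 Å.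

How far have the bonds come? A word on definitions is needed here: charges are IAO charges and bond orders are Wiberg bond orders in the IAO basis, at B3LYP-D3(BJ)/def2-SVP. By that count, C5-C1 has covered 27% of the way to its product bond order at the transition state, and O6-C9 has covered 14% of the way to its product bond order. Over the pair, on average the two forming bonds stand at 20% of their change in bond order. As to where the saddle point lies on the path, the blind forecast that the transition state would be early holds: this is an early transition state. Electrons have also moved between the molecules: partner B has given up 0.16 e of charge at the transition state.

Only now the energies, and they need a convention: unless something else is named, an energy here is an electronic energy at PBE0-D3(BJ)/def2-TZVP on geometries from B3LYP-D3(BJ)/def2-SVP in the gas phase, and a barrier is counted from the complex of the two partners. From end to end the calculation finds a reaction energy in electronic energy between the minima at the two ends of the path at PBE0-D3(BJ)/def2-TZVP//B3LYP-D3(BJ)/def2-SVP in the gas phase that comes to -37.1 kcal/mol. The choice of functional and basis set leaves its mark on the climb; one alternative gives a barrier in electronic energy above the complex of the two partners at M06-2X/def2-TZVP//B3LYP-D3(BJ)/def2-SVP in the gas phase that comes to 15.1 kcal/mol. Under the convention just named, the climb comes out as a barrier in electronic energy above the complex of the two partners at PBE0-D3(BJ)/def2-TZVP//B3LYP-D3(BJ)/def2-SVP in the gas phase that comes to 10.7 kcal/mol. For your question about the height, then: the blind forecast of 7.5 kcal/mol for the barrier in electronic energy above the complex of the two partners at PBE0-D3(BJ)/def2-TZVP//B3LYP-D3(BJ)/def2-SVP in the gas phase lies 3.2 kcal/mol under the calculated value.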